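`COC(=O)C[C:4](CC(=O)OC)=[CH:9][CH2:5][N:6]=[N+:8]=[N-:3]>>COC(=O)C[C:4](CC(=O)OC)([CH:9]=[CH2:5])[N:3]=[N+:8]=[N-:6]`

`N#C[C:4](C#N)=[CH:9][CH2:5][N:6]=[N+:8]=[N-:3]>>N#C[C:4](C#N)([CH:9]=[CH2:5])[N:3]=[N+:8]=[N-:6]`

The two reactions drawn here belong to one class: read from left to right, each is a [3,3]-sigmatropic shift of an allylic azide (Winstein rearrangement).

One thing changes between these two drawings: the group on C4. In the (methoxycarbonyl)methyl member, C4 carries two (methoxycarbonyl)methyl groups, each a methylene joined to a methyl ester. In the cyano member, the same carbon carries two cyano groups. Each starting material is a three-carbon allyl chain with an azide at one end. C4 is the outer alkene carbon, double-bonded to C9. C9 is joined to C5, a methylene that holds the azide through N6. The azide runs N6, N8, N3, with N3 at the free end.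

The bond changes are the same for both members. N3-C4 forms and N6-C5 breaks. C5-C9 rises to a double bond, and C9-C4 drops to a single bond. N8 remains the middle nitrogen of the azide, and N6 becomes its free end.

The changed group sits right on a reacting atom: C4 is the carbon that gains the bond to nitrogen, and in the product it has four single bonds. C9 is next door to the group and carries only a hydrogen. Each product is again an allylic azide, with a vinyl group made of C9 and C5 on C4, and C4 holds the azide and both copies of the group.

A gap is called only where it is larger than 1.0 kcal/mol; both kinds of energy are computed on one set of geometries, optimised at B3LYP-D3(BJ)/def2-SVP, with the harmonic frequencies from there; either member's barrier starts from the reactant at its lowest located minimum; the level B3LYP-D3(BJ)/def2-SVP and the gas phase apply to every barrier here; for the free energies every molecule counts as an ideal gas at 1 atm and 298.15 K.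

For the (methoxycarbonyl)methyl member the barrier in electronic energy is 25.1 kcal/mol, for the cyano member it is 32.3 kcal/mol; the gap is 7.2 kcal/mol, and the lower barrier is the (methoxycarbonyl)methyl member's.

In free energy one finds a barrier of 23.8 kcal/mol for the (methoxycarbonyl)methyl member and of 32.3 kcal/mol for the cyano member: the (methoxycarbonyl)methyl member has the lower barrier, by 8.5 kcal/mol.

The (methoxycarbonyl)methyl member's barrier moves by -1.3 kcal/mol from electronic energy to free energy, the cyano member's by 0.0 kcal/mol; the cyano member's barrier less the (methoxycarbonyl)methyl member's makes a gap of +7.2 kcal/mol before the change and of +8.5 kcal/mol after, a move of 1.3 kcal/mol.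

For the 106 pairs counted in this class, which 82 reactions make up, a single barrier moves by a median of 0.1 kcal/mol, the gap of a pair by a median of 0.3 kcal/mol, signs left aside; eight of ten gaps stay within 0.6 kcal/mol; among the 92 pairs with a called gap in electronic energy the order is the same in free energy for 87, the other way round for none and too close to call for 5; the count takes in this pair too.

As for a further pair of this class, the estimate of the gap in free energy is the gap in electronic energy, to within 0.6 kcal/mol in eight cases of ten; a barrier by itself moves by 0.1 kcal/mol in the median, no further than a gap (0.3 kcal/mol); these numbers are on the change of the kind of energy alone, not on how true the harmonic treatment is.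

Worked on this pair: a move of 1.3 kcal/mol, beyond the allowance of 0.6 kcal/mol; the (methoxycarbonyl)methyl member has the lower barrier in electronic energy and in free energy alike: the order holds.

How often such an estimate holds was counted on some computed cases of the class; for further cases it may hold less often.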